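`COC(=O)[C:1](C)=[N+:9]=[N-:5].c1coc(C[C:6]#[CH:8])n1`

Five atoms make up the ring in which the bonds change: C1, N9 and N5 from one partner, C6 and C8 from the other. I write the reaction down: `COC(=O)[C:1](C)=[N+:9]=[N-:5].c1coc(C[C:6]#[CH:8])n1>>COC(=O)[C@:1]1(C)[N:9]=[N:5][CH:8]=[C:6]1Cc1ncco1`. The step drawn here, read from left to right, is a 1,3-dipolar cycloaddition of a diazo compound to an alkyne.

I start on the left. The diazo compound `COC(=O)[C:1](C)=[N+:9]=[N-:5]` carries a methyl group and an ester group on C1. C1 is doubly bonded to N9. N9 bears the positive formal charge and N5 the negative one, and those two are doubly bonded to each other as drawn. That gives me three of the five atoms.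

Now the alkyne `[CH:8]#[C:6]Cc1ncco1`. C6 and C8 share a triple bond. C8 carries the terminal hydrogen. C6 carries a methylene group, and that methylene group links to the oxazole ring. No bond of the oxazole ring changes as drawn.

Then the right side: `COC(=O)[C@:1]1(C)[N:9]=[N:5][CH:8]=[C:6]1Cc1ncco1`. I go through the atoms one by one. C1 has C6 as a new neighbour, so C1-C6 forms. N5 has C8 as a new neighbour, so N5-C8 forms. Two bonds form, and the ring closes. C1-N9 drops to a single bond. C6-C8 is drawn as a double bond in the new ring. C1 keeps its methyl group and its ester group. C8 keeps its hydrogen. That is my map of the bonds.

Now the terms I work in. The level is B3LYP-D3(BJ)/def2-SVP in the gas phase, the energies are given in electronic energy and a barrier is counted from the complex of the two partners, unless something else is named. Bond orders are Wiberg bond orders in the IAO basis and charges are IAO charges.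

I walk the path now. I look at C1-C6 and N5-C8: at 26% of the stretch of the path in which the bonds change, the electronic energy at B3LYP-D3(BJ)/def2-SVP in the gas phase is 20.8 kcal/mol above the complex of the two partners, with C1-C6 at 2.40 Å (bond order 0.18), N5-C8 at 2.26 Å (0.22).

Where does the transition state lie? The transition state is reached at 35% of the stretch of the path in which the bonds change.

How high is it? The calculation gives a 22.0 kcal/mol barrier at B3LYP-D3(BJ)/def2-SVP in the gas phase, in electronic energy, above the complex of the two partners. Beside it stands a 23.6 kcal/mol barrier at ωB97M-V/def2-TZVP//B3LYP-D3(BJ)/def2-SVP in the gas phase, in electronic energy, above the complex of the two partners.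

How far have the bond changes come there? Judged by how far the bond changes have come at the transition state, 29% on average (under 40% early, over 60% late), the transition state is early; the per cent of the stretch says where it lies on the way, which is another measure.

Which of C1-C6 and N5-C8 has come further at that point? At the transition state, N5-C8 and C1-C6 are about equally far along. The arrangement at the transition state is s-trans: the carbonyl group on C1 has its oxygen on the side of its bond to C1 away from the double bond C1-N9.

Do C1-C6 and N5-C8 change together or one after the other? Along the path C1-C6 and N5-C8 change together. I take each new bond in turn. C1-C6 is half changed at 51% of the stretch of the path in which the bonds change, and N5-C8 is half changed at 52% of that stretch.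

I go back to C1-C6 and N5-C8: at 98% of the stretch of the path in which the bonds change, the electronic energy at B3LYP-D3(BJ)/def2-SVP in the gas phase is 30.7 kcal/mol below the complex of the two partners, with C1-C6 at 1.61 Å (bond order 0.93), N5-C8 at 1.53 Å (1.03). The path goes on beyond the point at 98% of that stretch: the energy there is still 7.2 kcal/mol above the minimum at the product end of the path. In the calculation, the step has a -37.9 kcal/mol reaction energy at B3LYP-D3(BJ)/def2-SVP in the gas phase, in electronic energy, between the minima at the two ends of the path.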